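Let us put on the board what the forecaster could see, and what it could not. It had the two drawn structures, `C=[C:4]([CH:5]=O)/[C:6](O)=[CH:3]\C` and `C=[C:4]=[C:6](O)[C@H:3](C)[CH:5]=O`, the list of bonds that change, the level and the medium. It had no energy, no distance and no bond order from any calculation.

We read the drawing ourselves before we go on. C5 is the carbon of the formyl group and it sits on C4. C4 also carries the terminal methylene group and is joined to C6, which bears the hydroxyl group. C6 is double-bonded to C3, and C3 carries a methyl group. In the product the formyl group stands on C3. That means C5-C3 forms and C4-C5 breaks. In the drawing C6-C4 rises to a double bond, and C6-C3 drops to a single bond. The reacting atoms C5, C4, C6 and C3 make a ring of four atoms at the transition state.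

Now the reasoning from the structures alone. The forecaster pictured a shift of the formyl group across the three-carbon unit in a single event. It reasoned that no easier route through the carbonyl oxygen was open, so that both partial bonds to C5 should be long at the saddle point. The forecaster judged the reactant to be a well-conjugated system of methylene, enol and formyl groups. The forecaster argued that the product gives this conjugation up and should therefore lie above the reactant. From that energy difference it inferred that the saddle point should look like the product. The forming bond was expected to be the further advanced of the two, and the breaking bond was expected to be stretched beyond it. For the height of the barrier, the forecaster thought of a shift of an unfavourable type that would be made costlier by the lost conjugation. The forecaster assumed that the enol carbon C3 would help somewhat in receiving C5.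

So much for the view from the drawing. We turn to the optimised saddle point, and we begin with its geometry. It is a proper saddle point with a single imaginary frequency of 716i cm-1. For the new bond the structure has C5-C3 at 1.90 Å at the transition state, on its way to C5-C3 at 1.53 Å at the product end of the path. The blind forecast of 2.05 Å for C5-C3 at the transition state came out 0.15 Å too long, which counts as a hit. The old bond starts from C4-C5 at 1.49 Å at the reactant end of the path, and the saddle point has C4-C5 at 1.90 Å at the transition state. On that distance, the forecast of 2.20 Å for C4-C5 came out 0.30 Å too long.

Next we ask how the motion through the saddle point is shared between the two bonds. In the mode, C5-C3 makes up 51% of the stretching of the two forming and breaking bonds in the imaginary mode, and C4-C5 makes up 49% of the stretching of the two forming and breaking bonds in the imaginary mode.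

How far has each bond come? A word on definitions before we answer: charges are IAO charges and bond orders are Wiberg bond orders in the IAO basis, at B3LYP-D3(BJ)/def2-SVP. We find a bond order of 0.51 for C5-C3 at the transition state and a bond order of 0.50 for C4-C5. The two flanking bonds of the four-atom ring come with a bond order of 1.20 for C6-C4 and a bond order of 1.18 for C6-C3. Expressed as progress, C5-C3 has made 53% of its change in bond order, and C4-C5 has made 54% of its change in bond order. As for the place of the saddle point on the path, the blind forecast that the transition state would be late does not hold: the transition state is central.

What remains is the energy, and here we need a convention: unless something else is named, an energy here is an electronic energy at ωB97M-V/def2-TZVP on geometries from B3LYP-D3(BJ)/def2-SVP in the gas phase, and a barrier is counted from the minimum at the reactant end of the path. Between the two ends of the path we have a reaction energy in electronic energy between the minima at the two ends of the path at ωB97M-V/def2-TZVP//B3LYP-D3(BJ)/def2-SVP in the gas phase that comes to 16.6 kcal/mol. The climb to the four-atom ring comes out as a 65.8 kcal/mol barrier in electronic energy above the minimum at the reactant end of the path at ωB97M-V/def2-TZVP//B3LYP-D3(BJ)/def2-SVP in the gas phase. The blind forecast of 42.0 kcal/mol for the barrier in electronic energy above the minimum at the reactant end of the path at ωB97M-V/def2-TZVP//B3LYP-D3(BJ)/def2-SVP in the gas phase came out 23.8 kcal/mol too low.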